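`C[C:6](C)(C)[N+:9](C)(N)[O-:8]`

Let us start with the bonds. C6-N9 breaks and C6-O8 forms; that is all the drawing asks for. We write the amino member as `C[C:6](C)(C)[N+:9](C)(N)[O-:8]>>C[C:6](C)(C)[O:8][N:9](C)N` and the isopropyl member as `CC(C)[N+:9](C)([O-:8])[C:6](C)(C)C>>CC(C)[N:9](C)[O:8][C:6](C)(C)C`. In both, the tert-butyl carbon C6 leaves the nitrogen N9 and ends up on the neighbouring oxygen O8, while the bond between N9 and O8 stays drawn as a single bond on both sides. The formal charges on N9 and O8 are gone in the product.

What have we changed? One group on N9. In `C[C:6](C)(C)[N+:9](C)(N)[O-:8]` it is an amino group, in `CC(C)[N+:9](C)([O-:8])[C:6](C)(C)C` an isopropyl group. The methyl group on N9 and the tert-butyl group stay as they are. The varied group therefore sits directly on an atom that gives up a bond, and one atom away from O8, which takes up the new one.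

That leaves us with questions for the whiteboard. What does the exchange do to the barrier? How far has each bond come at each saddle point? Where does each step end?

We need a convention for the energies: the level is ωB97M-V/def2-TZVP//B3LYP-D3(BJ)/def2-SVP in the gas phase and the energies are given in electronic energy, unless something else is named; a barrier is counted from the minimum at the reactant end of the path. For the barrier, the calculation finds that going from the amino member to the isopropyl member lowers the barrier in electronic energy above the minimum at the reactant end of the path at ωB97M-V/def2-TZVP//B3LYP-D3(BJ)/def2-SVP in the gas phase by 5.8 kcal/mol, from 58.4 kcal/mol to 52.6 kcal/mol.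

Now the transition states, and a word on the measure we use: by bond order is meant the Wiberg bond order in the IAO basis, at B3LYP-D3(BJ)/def2-SVP. The varied group stands on N9. The bond to ask about is C6-N9, and then its partner C6-O8. In the computed structure, C6-N9 is further along than C6-O8 at the transition state of the amino member. We turn to the other saddle point, where C6-N9 is further along than C6-O8 at the transition state of the isopropyl member. Setting the two saddle points side by side, the two members are about the same in the C6-O8 distance, the C6-N9 distance, the mean share of their change in bond order that the two forming and breaking bonds have made and the synchronicity, all at the transition state.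

Then the far end of the path, at `CN(N)OC(C)(C)C` and `CC(C)N(C)OC(C)(C)C`. There, the reaction energy in electronic energy between the minima at the two ends of the path at ωB97M-V/def2-TZVP//B3LYP-D3(BJ)/def2-SVP in the gas phase for the isopropyl member, -23.0 kcal/mol, is lower than that for the amino member, -16.0 kcal/mol.

We close with the barriers at the level of the geometries themselves. The amino member has a 56.1 kcal/mol barrier in electronic energy above the minimum at the reactant end of the path at B3LYP-D3(BJ)/def2-SVP in the gas phase for the amino member. The isopropyl member has a 49.7 kcal/mol barrier in electronic energy above the minimum at the reactant end of the path at B3LYP-D3(BJ)/def2-SVP in the gas phase for the isopropyl member.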